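I look at the drawing before anything else: `c1c(ccc(-c2noc([C:8]([O-:2])=O)c2-c2cc(ccc2)OC)c1)OC.C[CH2:5][Br:1]>>c1cc(OC)ccc1-c1c(-c2cccc(c2)OC)c([C:8]([O:2][CH2:5]C)=O)on1.[Br-:1]`. O2 carries the formal negative charge and sits on C8. C8 also bears a second oxygen, and it is attached to a carbon of a five-membered ring, next to the ring oxygen. That ring holds one nitrogen and one oxygen, and it bears two methoxyphenyl groups. On the other partner, C5 bears Br1 and a methyl group. As drawn, O2-C5 forms and C5-Br1 breaks.

As drawn, the step is a displacement of halide from an alkyl halide by a carboxylate.

How high is the barrier of this step? In which kind of energy do I quote it? From which zero do I count it? I commit to one convention now: counting starts at the isolated molecules, with gas-phase electronic energy, if nothing else is said. OrbMol v2 (a neural network potential) gave both energies and geometries.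

I begin with the bare electronic energy. The calculation gives the saddle point a 6.7 kcal/mol barrier, in electronic energy, above the isolated molecules. The path was followed from a single starting conformer.

Now I change the kind of energy, and I go to free energy with its low modes treated after Grimme. I need to be clear on that treatment: each vibration's entropy lies between that of a harmonic oscillator and that of a free rotor, the softer the vibration the closer to the rotor, while zero-point energy and enthalpy stay harmonic. The barrier counted from the separated molecules rises by 13.5 kcal/mol when free energy (298 K and 1 atm, Grimme's treatment of low modes) replaces electronic energy. The computed value for the step is a 20.2 kcal/mol barrier, in free energy, above the separated molecules.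

Next I turn to the zero. Two partners offer two candidates: the separate molecules, or the pair that they form. How far apart do these two lie? The electronic barrier is 13.5 kcal/mol higher from the complex of both partners than from the separated molecules. I move to the pair and stay with electronic energy. In the calculation the saddle point now stands at a 20.2 kcal/mol barrier, in electronic energy, above the complex of both partners. I keep that zero and go to free energy once more, and this step shows a 20.5 kcal/mol barrier, in free energy, above the complex of the two partners. The potential approximates ωB97M-V in def2-TZVPD.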